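Two of the reacting carbons in `O=[C:4]=[CH:8]F.CC(C)(C)[CH:9]=[O:6]>>CC(C)(C)[C@@H:9]1[C@H:8](F)[C:4](=O)[O:6]1` each carry one hydrogen and one substituent: C8 of the ketene carries fluorine, and C9 of the aldehyde carries a tert-butyl group. The step drawn here, read from left to right, is a [2+2] cycloaddition of a ketene with a carbonyl compound to a beta-lactone. The ketene `O=[C:4]=[CH:8]F` is a chain of oxygen, C4 and C8, joined by two consecutive double bonds. C4 has no substituent beyond these two double-bonded neighbours, and C8 holds the fluorine and the hydrogen. The aldehyde `CC(C)(C)[CH:9]=[O:6]` has its carbonyl group between C9 and O6. Beside C9 stands the quaternary carbon of the tert-butyl group, which bears three methyl groups and no hydrogen. O6 has no neighbour except C9. Neither reactant carries a formal charge, and neither does the product as drawn. Each molecule brings two adjacent atoms to the reaction: C4 and C8 from the ketene, C9 and O6 from the aldehyde. Two bonds form. C8-C9 joins the fluorine-bearing carbon of the ketene to the carbonyl carbon of the aldehyde, and C4-O6 joins the other ketene carbon to the aldehyde oxygen. C8-C4 drops to a single bond, and C9-O6 drops to a single bond. The oxygen on C4 stays doubly bonded to it, the fluorine stays on C8, and the tert-butyl group stays on C9. New in `CC(C)(C)[C@H:9]1[O:6][C:4](=O)[C@H:8]1F` is a four-membered ring of C4, C8, C9 and O6, in which C4 is a lactone carbonyl carbon and C8 and C9 are stereocentres, each drawn with a defined configuration. Both barriers are electronic energies in the gas phase, counted from the separated molecules, on geometries from B3LYP-D3(BJ)/def2-SVP. +2.1 kcal/mol: by so much this step's barrier moves from B3LYP-D3(BJ)/def2-SVP, 10.1 kcal/mol, to B3LYP-D3(BJ)/def2-TZVP, 12.2 kcal/mol. Among the 357 steps of its class computed alike the median move is +3.0 kcal/mol; between +2.2 kcal/mol and +4.1 kcal/mol lie eight of ten: this step lies under the lower end of that span. What to allow for on a next step of this class computed alike: 1.1 kcal/mol around the barrier at B3LYP-D3(BJ)/def2-SVP with the class's median added, as in eight of ten or more of these steps. For this step too the sum came within the allowance: 13.1 kcal/mol, 0.9 kcal/mol from its barrier at B3LYP-D3(BJ)/def2-TZVP.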